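`O=[C:4]=[CH2:8].[H]/[O+]=[N:10]\[NH:12][O-:2]>>O=[C:4]1[O:2][NH:12][N:10](O)[CH2:8]1` and `O[CH:6]=[N+:1]=[N-:7].C[CH3:11]>>C[CH2:11]/[N:7]=[N:1]\[CH2:6]O`: these are the first reaction and the second reaction, in that order, and I start with the bonds that form or break in each.

I take the first reaction now. Two bonds form in it: C4-O2 and C8-N10. No bond breaks in it as drawn. C8-C4 drops to a single bond. Good, that is my list.

Now the molecules. One is ketene, `[CH2:8]=[C:4]=O`. Its methylene end is C8, doubly bonded to C4, and C4 is doubly bonded to an oxygen without a label. The other is `[H]/[O+]=[N:10]\[NH:12][O-:2]`, a chain of four heavy atoms. At one end sits an unlabelled oxygen with a hydrogen and a formal plus charge, doubly bonded to N10. N10 is singly bonded to N12. N12 carries a hydrogen and is singly bonded to O2. O2 ends the chain with a formal minus charge.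

So the chain offers O2 and N10, with N12 between them, and ketene offers C4 and C8. Joined up, these five atoms make the ring at the saddle point.

The product is `O=[C:4]1[CH2:8][N:10](O)[NH:12][O:2]1`. I walk its ring: C4, O2, N12, N10, C8, back to C4. Five atoms. C4 keeps its doubly bonded oxygen and now sits between O2 and C8, so the ring holds an ester group, with O2 as its ring oxygen. N10 now bears the far oxygen of the chain as a hydroxyl group, joined by a single bond. Both formal charges are gone.

What is there at the end that was not there at the start? A ring, and a neutral structure free of formal charges. Hydrogens stay put. I count four bonds to hydrogen on the left: two on C8, one on N12, one on the far oxygen. The right side has the same four.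

Now the second reaction. Two bonds form in it: C11-N7 and C6-H11. One bond breaks: C11-H11. C6-N1 drops to a single bond. That is my second list.

One molecule on the left is `[N-:7]=[N+:1]=[CH:6]O`, a diazo compound. C6 carries a hydroxyl group and one hydrogen and is doubly bonded to N1. N1 is doubly bonded to N7. N1 has a formal plus charge and N7 a formal minus charge. The other molecule is ethane, `C[CH3:11]`. It has a methyl group on C11, and H11 is one of the three hydrogens on C11. Ethane bears no charge and no double bond.

So H11 moves from C11 to C6, and C11 bonds to N7. The ethane is split across the two ends of the diazo chain, with N1 in the middle. I walk the reacting atoms: C11, N7, N1, C6, H11, back to C11. Five again, and this ring at the saddle point holds a hydrogen.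

The product is `C[CH2:11]/[N:7]=[N:1]\[CH2:6]O`, an open chain. An ethyl group sits on N7, N7 is doubly bonded to N1, and N1 is singly bonded to C6. C6 now has two hydrogens, one of them the former H11, and keeps its hydroxyl group. There is no ring anywhere in it. The formal charges are gone here too. New at the end: an azo unit with carbon on both sides.

I count bonds to hydrogen again. The left side has two on the diazo compound and six on ethane, eight in all. The right side has three on the methyl group, two on C11, two on C6 and one on the hydroxyl oxygen, eight again.

Where are the two alike? Each left side holds two molecules. Each right side holds one. Each drawing has two double bonds in a row at the start. In ketene they meet at C4. In the diazo compound they meet at N1. Each reaction has one partner with a formal plus and a formal minus charge, and each ends free of them. Each makes one new carbon-nitrogen bond.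

Where do they part? The other new bond is carbon to oxygen in the first reaction and carbon to hydrogen in the second. The first reaction ends in a ring of five and the second in an open chain. The first reaction has seven heavy atoms and the second six. Ethane gives up a hydrogen to its partner; the partner of ketene takes none.

I look at the atoms at the ends of the changing bonds, and one or more of the bonds that form or break in the second reaction end at a hydrogen atom, in the first reaction none does; both start from two molecules and end as one; the two are paired because their electronic barriers lie within 5.0 kcal/mol, their heavy atoms within three, they share no molecule and are not of one class.

The level is ωB97M-V/def2-TZVP on geometries from B3LYP-D3(BJ)/def2-SVP in the gas phase throughout; each barrier is counted from the separated molecules.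

Zero-point and thermal terms come from a frequency calculation at B3LYP-D3(BJ)/def2-SVP, at 298.15 K.

Ketene and its nitrogen chain come up now, closing their ring.

The barrier of the first reaction, kind by kind, in kcal/mol: 44.2 (electronic energy), 44.6 (with zero-point energy), 44.0 (enthalpy), 55.4 (free energy, harmonic, 1 atm), 53.9 (free energy, low modes after Grimme, 1 M).

For the second reaction, in kcal/mol: 41.3 in electronic energy, 40.4 with zero-point energy, 39.6 as an enthalpy, 50.2 as a free energy (harmonic, 1 atm), 48.6 as a free energy (low modes after Grimme, 1 M).

At 298.15 K a move of the standard state from 1 atm to 1 M takes 1.9 kcal/mol (RT ln 24.46) off both free-energy barriers: two molecules become one saddle point in each reaction.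

What is left of the last step once the standard state is set aside, +0.4 in the first reaction and +0.3 kcal/mol in the second, is the low modes' treatment after Grimme.

In electronic energy the first reaction's barrier is the higher by 2.9 kcal/mol, in free energy (low modes after Grimme, 1 M) by 5.3 kcal/mol: the gap has grown by 2.4 kcal/mol.

Zero-point energy changes the first reaction's barrier less the second's by +1.3, the step to enthalpy by +0.2, the step to free energy by +0.8 and the last step by +0.1 kcal/mol: +2.4 kcal/mol in all, from +2.9 kcal/mol in electronic energy to +5.3 kcal/mol in free energy (low modes after Grimme, 1 M); a plus raises the first reaction's barrier against the second's.

Of the four steps zero-point energy moves the gap most; in 57 of every 100 pairs of this kind (a hydrogen at the changing bonds in one reaction alone; both from two molecules to one) drawn as this one is, computed alike, in which one step leads at all, the same step leads.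

With zero-point energy the second reaction's barrier changes by -0.9 and the first reaction's by +0.4 kcal/mol: the lower step, by 1.3 kcal/mol, is the second reaction's.

C11-H11 breaks in the second reaction, and it sits on the ethane side of the drawing, at the carbon that ends up bonded to N7.

Above 2,500 cm-1 the first reaction has four modes in the two separate molecules and four at the saddle point, the second eight and seven; in both the first count equals the number of bonds to hydrogen atoms; C11-H11, the one bond to hydrogen that breaks in the second reaction, stands beside one such mode that is missing at its saddle point; the first reaction has no bond to hydrogen that breaks and keeps every such mode.

I hold the bonds to hydrogen in both drawings against everything else, and the first reaction's zero-point step has 0.0 from the modes above 2,500 cm-1 and +0.4 kcal/mol from all other modes together, the second's -4.6 and +3.7 kcal/mol: the part of the modes above 2,500 cm-1 is the lower in the second reaction, by 4.6 kcal/mol.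

In my pair the hydrogen at the changing bonds stands in the second reaction alone, and as in 67 of 100 pairs of this kind, the reaction with a hydrogen among the atoms whose bonds form or break has the lower zero-point step; this share is counted over all pairs of the kind, and asks only which zero-point step is the lower.

The modes above 2,500 cm-1 are the stretches of the bonds to hydrogen; in the second reaction the hydrogen whose bond breaks has no such stretch at the saddle point, and that stretch's zero-point energy comes off the barrier; of the 4.6 kcal/mol that the modes above 2,500 cm-1 put between the two zero-point steps, all other modes together take back 3.3 kcal/mol.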